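`CC[O:3][C:6]1(CC(C)(C)C)[N:8]=[N:1]1`

C6-N8 and C6-N1 are the two bonds that have to break in `CC[O:3][C:6]1(CC(C)(C)C)[N:8]=[N:1]1>>CC[O:3][C:6]CC(C)(C)C.[N:8]#[N:1]`.

As drawn, from left to right, this step is a loss of dinitrogen from a diazirine to a carbene.

What is the reactant? `CC[O:3][C:6]1(CC(C)(C)C)[N:8]=[N:1]1` holds a three-membered ring of C6, N8 and N1, with a double bond drawn between the two nitrogens. Both nitrogens are joined to C6, and neither bears a substituent.

What sits on C6? This atom is the sole carbon of the ring and bears no hydrogen. Its two substituents are an ethoxy group, attached through O3, and a methylene carbon that carries a tert-butyl group.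

What is new in the products? The ring is gone, and two molecules stand in its place. `[N:8]#[N:1]` is dinitrogen, with N8-N1 drawn as a triple bond. In `CC[O:3][C:6]CC(C)(C)C`, C6 is the carbene carbon, and it bears two bonds, one to O3 and one to the methylene carbon.

Barriers from the reactant at its lowest located minimum, in electronic energy, in the gas phase, on geometries optimised at B3LYP-D3(BJ)/def2-SVP.

This step's barrier reads 27.5 kcal/mol at B3LYP-D3(BJ)/def2-SVP and 29.2 kcal/mol at ωB97M-V/def2-TZVP, a move by +1.7 kcal/mol.

The 106 steps of its class computed alike show +1.1 kcal/mol in the median for that change, eight of ten between 0.0 kcal/mol and +2.7 kcal/mol: this step lies inside that span.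

A median move of +1.1 kcal/mol is less than the scatter around it: the allowance counts for more than the median; the class's median added to the barrier at B3LYP-D3(BJ)/def2-SVP estimates the barrier at ωB97M-V/def2-TZVP for a next step computed alike, 1.6 kcal/mol being the allowance: eight of ten or more of the steps counted came within the allowance.

Before anything is added, this step's two barriers stand 1.7 kcal/mol apart; the sum with the median, 28.6 kcal/mol, is 0.6 kcal/mol off, within the allowance.

This step belongs to the 106 steps counted.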